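Here is the reaction on the board, and you begin with what sits at its reacting atoms: `C[C:1]#[N+:9][S-:5].C[C:7](c1cccs1)=[O:4]>>C[C:1]1=[N:9][S:5][O:4][C@@:7]1(C)c1cccs1`. What do you see on the left? In `C[C:1]#[N+:9][S-:5]`, C1 carries a methyl group and a triple bond to N9; N9 bears the formal positive charge and is bonded to S5, a terminal sulfur with the formal negative charge. In `C[C:7](c1cccs1)=[O:4]`, C7 is a carbonyl carbon, double-bonded to O4, with a methyl group and a thiophene ring attached through the ring carbon next to its sulfur. The step drawn here, read from left to right, is a 1,3-dipolar cycloaddition of a nitrile sulfide to a carbonyl group. This way round is one of two ways in which these two partners could add; calculation alone does not settle which way such partners take in an experiment. Which bonds change, then? You can read two new bonds off the drawing: C1-C7 forms between the two carbons, and S5-O4 forms between the sulfur and the carbonyl oxygen. C7-O4 drops to a single bond, and C1-N9 is drawn as a double bond on the right. What is new in `C[C:1]1=[N:9][S:5][O:4][C@@:7]1(C)c1cccs1`? You find a five-membered ring of C1, N9, S5, O4 and C7, with no formal charges. C7 now bears O4 and C1 beside its methyl group and thiophene ring, and it is drawn with one defined configuration; S5 links N9 to O4. Gas phase, electronic energies, barriers from the separated molecules; the geometries come from B3LYP-D3(BJ)/def2-SVP. This step's barrier reads 18.3 kcal/mol at B3LYP-D3(BJ)/def2-SVP and 21.3 kcal/mol at B3LYP-D3(BJ)/def2-TZVP, a move by +3.0 kcal/mol. The moves of 52 steps computed alike in its class have the median +3.3 kcal/mol; eight of ten are found in the span from +2.4 kcal/mol to +4.2 kcal/mol: this step lies inside that span. Take what B3LYP-D3(BJ)/def2-SVP gives for the barrier of a next step computed alike, add the class's median, and the result estimates the B3LYP-D3(BJ)/def2-TZVP barrier within an allowance of 0.9 kcal/mol: eight of ten or more of the counted steps lay inside. Left as they are, this step's two barriers are 3.0 kcal/mol apart; the sum with the median, 21.6 kcal/mol, is 0.3 kcal/mol off, within the allowance. None of the 52 steps counted is this step.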